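`c1cc(/[CH:2]=[CH:6]\[CH2:5][N:9]=[N+:4]=[N-:7])ccn1>>c1cc([C@@H:2]([N:7]=[N+:4]=[N-:9])[CH:6]=[CH2:5])ccn1`

`CC(C)(C)/[CH:2]=[CH:6]\[CH2:5][N:9]=[N+:4]=[N-:7]>>CC(C)(C)[C@H:2]([CH:6]=[CH2:5])[N:7]=[N+:4]=[N-:9]`

Each of the two reactions drawn here, read from left to right, is a [3,3]-sigmatropic shift of an allylic azide (Winstein rearrangement).

What stays the same in both reactions is the three-carbon allyl chain and the azide on it. C5 is a methylene carbon bonded to C6, C6 is double-bonded to C2, and C5 carries the azide through N9, with N4 in the middle of the azide and N7 at its open end. In both reactions a new bond forms between N7 and C2, N9-C5 breaks, C5-C6 rises to a double bond and C6-C2 drops to a single bond. The one group that changes sits on C2, an atom that gains a bond to nitrogen. In the 4-pyridyl member, C2 carries a pyridine ring. That ring has six members, one of them nitrogen, and it is attached through the carbon opposite that nitrogen. In the tert-butyl member, C2 carries a carbon bearing three methyl groups. Each product is again an azide, now bonded through N7 to C2, and N9 is the open end of the azide. C2 holds a hydrogen, the azide, the varied group and a vinyl group made of C6 and C5, with C5 as the methylene end. C2 is a stereocentre as drawn.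

The numbers compared are electronic energies in the gas phase; no lower barrier is named where the two lie within 1.0 kcal/mol; a barrier means, for both members, the height above the reactant at its lowest located minimum; both levels are asked on one set of geometries, optimised at B3LYP-D3(BJ)/def2-SVP.

At B3LYP-D3(BJ)/def2-SVP the barrier is 26.8 kcal/mol for the 4-pyridyl member and 24.3 kcal/mol for the tert-butyl member: the two lie 2.5 kcal/mol apart, and the tert-butyl member has the lower barrier.

The 4-pyridyl member comes to a barrier of 24.4 kcal/mol at B3LYP-D3(BJ)/def2-TZVP, the tert-butyl member to one of 22.3 kcal/mol: the two lie 2.1 kcal/mol apart, and the tert-butyl member has the lower barrier.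

Set against B3LYP-D3(BJ)/def2-SVP, B3LYP-D3(BJ)/def2-TZVP moves the 4-pyridyl member's barrier by -2.4 kcal/mol and the tert-butyl member's by -2.0 kcal/mol; the gap between the two, counted as the tert-butyl member's barrier less the 4-pyridyl member's, changes from -2.5 kcal/mol to -2.1 kcal/mol, by 0.4 kcal/mol.

Among 106 counted pairs that 82 reactions of the class form, the same change of level moves a barrier by 2.3 kcal/mol in the median and a pair's gap by 0.4 kcal/mol, sizes without sign; eight of ten gaps move by 0.9 kcal/mol or less; where the gap is called at B3LYP-D3(BJ)/def2-SVP, in 92 pairs, the order holds at B3LYP-D3(BJ)/def2-TZVP in 86, turns in none and is too close to call in 6; this pair is one of those counted.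

If a further pair of this class is in question, the gap at B3LYP-D3(BJ)/def2-TZVP is usually found within 0.9 kcal/mol of the gap at B3LYP-D3(BJ)/def2-SVP; a single barrier is another matter: its median move, 2.3 kcal/mol, is at least twice the gap's, 0.4 kcal/mol; none of these numbers says how accurate either level is.

This pair's gap moves by 0.4 kcal/mol, within the 0.9 kcal/mol that eight of ten keep; the tert-butyl member has the lower barrier at B3LYP-D3(BJ)/def2-SVP and at B3LYP-D3(BJ)/def2-TZVP alike: the order holds.

How often such an estimate holds was counted on some computed cases of the class; for further cases it may hold less often.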